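The forecaster could see two drawn structures, the list of bonds that change, the level and the medium; it could see no energy, no distance and no bond order. The reactant is `[H]/[N:1]=[C:2](\OC1CC1)[CH3:7]`. In it C2 carries the methyl carbon C7, the cyclopropyloxy oxygen and a double bond to N1, and N1 carries one hydrogen. The product is `C1CC1[O+]=[C-:2][NH:1][CH3:7]`. There the methyl group stands on N1, and C2 keeps only two neighbours, the nitrogen and the oxygen, with a formal negative charge on C2 and a formal positive charge on the oxygen. Reading one drawing against the other, C7-N1 forms and C7-C2 breaks, and the three reacting atoms C2, N1 and C7 make up a ring of three atoms at the transition state. The cyclopropyl ring and the hydrogen on N1 appear unchanged on both sides.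

From these drawings the forecaster reasoned that the step is a shift of the methyl group from carbon to the neighbouring nitrogen. The forecaster pictured the product as a carbene centre between an amino group and an alkoxy group. The forecaster judged that giving up a carbon-nitrogen double bond and a carbon-carbon single bond for such a centre should cost energy. It reasoned that a saturated alkyl group would be a poor migrating group, since it could lend no orbital to bridge the three centres. The forecaster argued that the migrating carbon would have to pass through a tight triangle, partly bonded to both neighbours. Because the forecaster thought the reaction markedly endothermic, it expected a transition state that looks like the product. The breaking bond should therefore be stretched beyond a normal single bond, and the forming bond should already be fairly short. The barrier was expected to combine the energy of the reaction with the intrinsic cost of an alkyl migration through the three-membered array.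

The calculation begins with the geometry of the triangle. The bond that is given up starts from a C7-C2 distance of 1.50 Å at the reactant end of the path, and the bond that replaces it ends at a C7-N1 distance of 1.45 Å at the product end of the path. Between these ends the saddle point shows 1.84 Å for C7-N1 and 1.82 Å for C7-C2 at the transition state. A word on definitions is needed for what comes next: the bond orders are of Wiberg's kind, in the IAO basis and the charges are IAO charges, at B3LYP-D3(BJ)/def2-SVP. On that scale the calculation gives C7-N1 with a bond order of 0.49 at the transition state and C7-C2 with a bond order of 0.55. The third edge of the triangle appears as C2-N1 with a bond order of 1.52. Measured against the whole change, the two forming and breaking bonds have made 47% of their change in bond order on average. As for the course of the migration, along the path the bonds change in one stage. The charges describe the same three atoms: the calculation gives C2 with a charge of 0.35 e at the reactant end of the path and C2 with a charge of 0.07 e at the transition state. For the migrating carbon it gives C7 with a charge of -0.42 e at the reactant end of the path and C7 with a charge of -0.28 e at the transition state.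

The energies need a convention: barriers are counted from the minimum at the reactant end of the path; unless something else is named they are given in electronic energy, in the gas phase, at ωB97M-V/def2-TZVP//B3LYP-D3(BJ)/def2-SVP. The calculation gives a reaction energy of 31.3 kcal/mol in electronic energy between the minima at the two ends of the path at ωB97M-V/def2-TZVP//B3LYP-D3(BJ)/def2-SVP in the gas phase. For the height of the saddle point, on this one geometry the barrier in electronic energy above the minimum at the reactant end of the path in the gas phase comes to 92.5 kcal/mol at B3LYP-D3(BJ)/def2-SVP, 90.9 kcal/mol at M06-2X/def2-TZVP and 89.9 kcal/mol at ωB97M-V/def2-TZVP.

The verdicts go item by item. On the forming bond: the blind forecast of 1.80 Å for C7-N1 at the transition state came out 0.04 Å too short, which counts as a hit. On the breaking bond: the forecast of 1.98 Å for C7-C2 came out 0.16 Å too long. On the position of the saddle point along the path: the blind forecast that the transition state would be late does not hold: this is a central transition state. On the barrier: the blind forecast of 66.0 kcal/mol for the barrier in electronic energy above the minimum at the reactant end of the path at ωB97M-V/def2-TZVP//B3LYP-D3(BJ)/def2-SVP in the gas phase came out 23.9 kcal/mol too low.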